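How high is the barrier for swinging the naphthalene across the pyrrole in this molecule? Good question, and we will reach the number, but let us begin with the drawing.

`Cn1c[c:8]([C@H:6](c2ccc(Cl)cc2Cl)n2ccnc2)[c:4](-[c:9]2[cH:1]ccc3ccc[cH:3][c:2]32)[cH:5]1`

The core is a pyrrole ring with a methyl group on its nitrogen. At C4 the ring carries a naphthalene, attached through C9, and that single bond C9-C4 is the part that moves. At C8 sits a carbon with three further partners: a hydrogen, H6, a dichlorophenyl ring and an imidazole ring attached through one of its nitrogens. Nothing in the molecule forms or breaks a bond during this step, and the start and the end are drawn alike.

OrbMol v2, a neural network potential, gave the structures and energies. Keep that in mind for the energies, and stay with the structure for now.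

The motion is the passage of two joined aromatic rings through one plane. To see what stands in the way, look at the atoms flanking the moving bond. Around C9-C4, C8 bears a branched alkyl carbon, C5 bears a hydrogen, C2 belongs to a fused ring and C1 bears a hydrogen.

The drawing leaves several things open, and we can take them as questions. Which neighbours meet as the rings go through? Going through the plane brings C2 past C5 and C1 past C8. How far do the rings turn on the way? The twist of one ring against the other goes from about 65° in the form it leaves to 5° at the transition state and to about 70° in the form it reaches. The dihedral angle C2-C9-C4-C8 measures 171° at the transition state. Does the joining bond give way, or the angle beside it? C9-C4 reads 1.49 Å at the transition state, against 1.48 Å in the form it leaves and 1.48 Å in the form it reaches. In the form it leaves the angle C2-C9-C4 is 120°, at the transition state 125°, in the form it reaches 121°. How tight do the two edges become? On the edge where C2 faces C5, the closest contact at the transition state is H3···H5 at 1.72 Å. On the edge where C1 faces C8, the closest contact at the transition state is H1···H6 at 1.87 Å.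

Now back to your question.

The zero is the start, the scale gas-phase electronic energy, save where noted. The passage carries a barrier of 12.7 kcal/mol in electronic energy, and it comes to 13.9 kcal/mol as a free energy barrier after Grimme.

Only one starting conformer was followed. Do the forms at the two ends differ in energy? Start and end differ by 0.1 kcal/mol in electronic energy and count as level. The free energy of the step comes to 0.3 kcal/mol.

The passage with C2 facing C8 was not computed. Every figure here belongs to the one route we have walked through together, from the start to the end.

The potential copies ωB97M-V/def2-TZVPD.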